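`C[C:3]1(C)[CH:4]=[CH:8][C:6](c2cccc(C#N)c2)=[CH:2][S:1]1`

The bonds to be made and broken lie among S1, C2, C3, C4, C6 and C8 of `C[C:3]1(C)[CH:4]=[CH:8][C:6](c2cccc(C#N)c2)=[CH:2][S:1]1>>C[C:3](C)=[CH:4]/[CH:8]=[C:6](/c1cccc(C#N)c1)[CH:2]=[S:1]`. The step drawn here, read from left to right, is a six-electron ring opening of a 2H-thiopyran, in which the bond from sulfur to the saturated ring carbon breaks, to an open-chain thiocarbonyl compound with a cis middle double bond.

The reactant is a single ring of six atoms, one sulfur and five carbons, with a phenyl substituent that carries a cyano group meta to its point of attachment. In this ring S1 is bonded to C2 and C3, and the path from C3 back to C2 runs through C4, C8 and C6. Double bonds are drawn at C4-C8 and C6-C2. C3 is the saturated ring carbon and carries two methyl groups beside its bonds to S1 and C4. The cyanophenyl group stands on C6, and C2, C4 and C8 each bear one hydrogen.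

The product is an open chain whose backbone reads S1, C2, C6, C8, C4, C3. S1 is its terminal atom, bonded to C2 alone, and C2 is the thiocarbonyl carbon. At the far end of the chain lies C3, an alkene carbon with its two methyl groups.

S1-C3 breaks, and no new bond joins two atoms that are unbonded in the reactant. S1-C2 rises to a double bond, as do C3-C4 and C8-C6. C4-C8 drops to a single bond, and so does C6-C2.

Each reaction energy is taken between the reactant and the product, each at its lowest located minimum; all energies are electronic energies in the gas phase; only the level of the energy changes: the geometries are those of B3LYP-D3(BJ)/def2-SVP. From M06-2X/def2-TZVP to ωB97M-V/def2-TZVP this step's reaction energy goes from 17.6 kcal/mol to 19.2 kcal/mol; that is a shift of +1.6 kcal/mol. Within the class, over 290 counted steps, the same change of level shifts the reaction energy by +1.4 kcal/mol in the median, by +0.8 kcal/mol to +1.7 kcal/mol in eight of ten; this step is among those counted and lies inside that span. For a further step in this class, add 1.4 kcal/mol to the value at M06-2X/def2-TZVP, and the result estimates its reaction energy at ωB97M-V/def2-TZVP; the margin is 0.6 kcal/mol (how far the span above reaches from its median); such a margin covers the move from one level to the other and says nothing of the error left at the second. Worked on this step, 17.6 kcal/mol plus 1.4 kcal/mol makes 19.0 kcal/mol; the value computed at ωB97M-V/def2-TZVP is 19.2 kcal/mol, 0.2 kcal/mol away, inside the margin.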